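I read the drawings before anything else. The hydrogen member is `[H]/[N:3]=[C:7](/N)[C:4](=C)[CH3:1]`, and its product is `C=[C:4]=[C:7](N)[NH:3][CH3:1]`. The methyl member is `[H]/[N:3]=[C:7](/N)[C:4](=C)[CH2:1]C`, and its product is `C=[C:4]=[C:7](N)[NH:3][CH2:1]C`. In both reactants C1 hangs on C4. C4 also carries a terminal methylene group and is bonded to C7. C7 bears an amino group and the imine nitrogen N3. In both products C1 sits on N3. That fixes the job for me: C1-C4 breaks and C1-N3 forms. The reacting atoms C1, C4, C7 and N3 make a ring of four atoms at the transition state.

What is changed? One hydrogen on C1 is swapped for a methyl group. I note where that is: directly on the migrating carbon, the atom that gives up one bond and takes on another. Everything apart from that is drawn alike in the two members.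

Now the expectation from the structures alone. The forecaster pictured C1 bound weakly to both C4 and N3 at the saddle point. It reasoned that this carbon would carry partial positive and partial radical character there. The forecaster argued that an extra alkyl group on C1 should feed electron density into that centre and spread the charge. It thought the greater polarisability of the ethyl group would help as well. The forecaster judged the added size of the group to count for little against that. The forecaster expected the methyl member to have the lower barrier, by a small margin.

I need energies now, and I fix the convention: what follows is electronic energy at B3LYP-D3/TZVP in the gas phase wherever nothing else is named, with each barrier counted from the reactant as the data set optimised it on its own. The energies are the RGD1 data set's own, at B3LYP-D3/TZVP; the set assigned each saddle point to its reaction with a trained classifier and reports no path followed from any of them at a DFT level; bond orders and charges are ours, at B3LYP-D3(BJ)/def2-SVP on the data set's geometries. On which member: the blind forecast that the methyl member would have the lower barrier holds: the barrier in electronic energy at B3LYP-D3/TZVP in the gas phase (above the reactant as the data set optimised it on its own) for the methyl member, 96.6 kcal/mol, is lower than that for the hydrogen member, 99.6 kcal/mol. As for the size of the difference, the blind forecast of 2.0 kcal/mol for the gap by which the methyl member would lie below the other, both barriers taken in electronic energy at B3LYP-D3/TZVP in the gas phase (above the reactant as the data set optimised it on its own), came out 1.0 kcal/mol too small, which counts as a hit. I write the computed difference down plainly: the barrier in electronic energy at B3LYP-D3/TZVP in the gas phase (above the reactant as the data set optimised it on its own) of the methyl member lies 3.0 kcal/mol below that of the hydrogen member.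

Next I look at each saddle point. The group sits on C1. I ask about the breaking bond C1-C4, then about the forming bond C1-N3. For the breaking bond the optimised structures say that C1-C4 at the transition state of the hydrogen member, 2.31 Å, is shorter than that bond at the transition state of the methyl member, 2.38 Å. For the forming bond, C1-N3 at the transition state of the hydrogen member, 2.06 Å, is shorter than that bond at the transition state of the methyl member, 2.12 Å.

Lengths are one thing, shares of change another. A word on definitions: the bond orders are of Wiberg's kind, in the IAO basis, at B3LYP-D3(BJ)/def2-SVP on the data set's geometries. Setting the members side by side, I find that the two members are about the same in the share of its change in bond order that C1-N3 has made and the share of its change in bond order that C1-C4 has made, all at the transition state. Inside the methyl member, at the transition state of the methyl member, C1-C4 is further along than C1-N3. On position, the transition state is central in both members.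

Where does each step finish in energy? The calculation finds that the reaction energy in electronic energy at B3LYP-D3/TZVP in the gas phase (between the molecules of the two sides, each as the data set optimised it on its own) for the methyl member, 29.8 kcal/mol, is lower than that for the hydrogen member, 31.6 kcal/mol.

Which distance at the transition state goes with the barrier in this pair?

In this pair the lower barrier in electronic energy at B3LYP-D3/TZVP in the gas phase goes with the longer C1-C4 distance at the transition state.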